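The structure at issue is `O=C(c1ccccc1)[O:1][C@@H:4]1[C@H:3]([n:6]2cc(CN3CCN(c4ccccc4)CC3)nn2)[CH2:2][CH2:7][CH2:8][CH2:5]1`. From the phenyl group at its far end, a piperazine leads through a methylene link to a triazole, whose N6 is bonded to C3 of the carbocycle; the neighbouring C4 carries O1 of the benzoate. The moving part is that carbocycle, C4-C5-C8-C7-C2-C3. No bond forms or breaks: this is a cyclohexane ring passing out of its chair. The chair is the one in which O1 on C4 is equatorial and N6 on C3 is axial. The neural network potential OrbMol v2 supplied energies and geometries.

The forecaster took the parent ring as the scale: leaving a chair meant passing a half-chair-like crest with eclipsing along part of the ring, and the twist-boat was placed a clear step above the chair. O1 on C4 and N6 on C3 were read as a cis pair held gauche at the start, with the triazole as the axial group pressing on the axial hydrogens on the C5 and C7 side of the ring. That pressure made the starting chair seem somewhat strained, probably the poorer of the ring's two chairs, as the flat triazole was judged larger in effect than the ester oxygen. Moving toward the twist-boat was thought to let N6 splay outward into a pseudo-equatorial position, which promised a slightly lower crest and product than in the parent. Against this, the forecaster weighed a tighter O1-C4-C3-N6 torsion that brought the benzoate nearer the triazole, with repulsion between the polar groups and some lost contact between the aromatic faces. The piperazine and phenyl arm was expected simply to ride along. On balance, the forecast was a barrier just under the parent value and a twist-boat a clear step above the start.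

The path begins at the drawn chair and ends at the next minimum. A chair stands at the start and a twist-boat at the end. The ring's puckering amplitude is 0.54 Å in the chair, 0.59 Å at the top of the barrier and 0.79 Å in the twist-boat. The account takes the barrier first, then the end of the path, each with its verdict. Energies are gas-phase electronic energy, measured from the first minimum, unless noted. The ring makes a climb of 9.7 kcal/mol in electronic energy to the saddle point. The path began from a single starting conformer. The guess for the barrier in electronic energy, 9.8 kcal/mol, came out 0.1 kcal/mol too high. The top of the barrier carries 10.0 kcal/mol as the free energy of activation at 298 K (low modes treated after Grimme). Counted from the start, the final form is 3.9 kcal/mol higher in electronic energy. The guess for end minus start in electronic energy, 4.6 kcal/mol, turned out 0.7 kcal/mol too high. The ring then faces a barrier of 5.8 kcal/mol in electronic energy for the way back. The free energy of the step at 298 K comes to 3.9 kcal/mol. The potential approximates ωB97M-V in def2-TZVPD. A chair with an axial group need not be the lower of the ring's two chairs. The step stops before the other chair, which was not calculated.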